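Start with the bonds you have to make and break, and read their labels straight off this reaction: `FC(F)(F)[C:5]#[N+:9][S-:6].C1C[C:4](=[O:2])CCO1>>FC(F)(F)[C:5]1=[N:9][S:6][C:4]2(CCOCC2)[O:2]1`. The step drawn here, read from left to right, is a 1,3-dipolar cycloaddition of a nitrile sulfide to a carbonyl group.

What do you have on the left? One partner is `FC(F)(F)[C:5]#[N+:9][S-:6]`, and its reacting atoms are the chain C5, N9, S6. C5 carries a trifluoromethyl group and is joined to N9 by a triple bond. N9 bears a formal positive charge, and S6, at the end of the chain, bears a formal negative charge. The other partner is `[O:2]=[C:4]1CCOCC1`, a ketone in a six-membered ring of five carbons and one oxygen. C4 is the carbonyl carbon and O2 the carbonyl oxygen. C4 has a methylene group on each side, and the ring oxygen stands opposite it.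

Which bonds form? C5-O2 forms, joining the carbon of the chain to the carbonyl oxygen. S6-C4 forms, joining the sulfur to the carbonyl carbon. What breaks? You lose no bond outright. Two bonds change their order instead. C5-N9 drops to a double bond. O2-C4 drops to a single bond.

What is new in the product, `FC(F)(F)[C:5]1=[N:9][S:6][C:4]2(CCOCC2)[O:2]1`? A five-membered ring. Its members are C5, N9, S6, C4 and O2. C4 now bears both O2 and S6, and it is the one atom shared with the ring of the ketone. C5 bears the trifluoromethyl group and O2, and the drawing has lost its formal charges.

Geometries from B3LYP-D3(BJ)/def2-SVP; on them electronic energies in the gas phase, barriers from the separated molecules. The barrier of this step: 3.8 kcal/mol at B3LYP-D3(BJ)/def2-SVP; 7.1 kcal/mol at B3LYP-D3(BJ)/def2-TZVP; the move, +3.3 kcal/mol. In its class, 42 steps computed alike, the same change comes to +3.3 kcal/mol in the median and to between +2.3 kcal/mol and +4.1 kcal/mol in eight of ten: this step lies inside that span. In eight of ten or more of these steps the class's median, added to the barrier at B3LYP-D3(BJ)/def2-SVP, gave the barrier at B3LYP-D3(BJ)/def2-TZVP to within 1.0 kcal/mol: on a next step of the class computed alike allow for that much. For this step too the sum came within the allowance: 7.1 kcal/mol, 0.0 kcal/mol from its barrier at B3LYP-D3(BJ)/def2-TZVP; with nothing added the two barriers lie 3.3 kcal/mol apart; this step is itself among the 42 steps counted.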